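Student: For `COC(=O)C[C:6]#[N+:9][S-:7].C1CC1[CH:2]=[CH2:4]>>COC(=O)C[C:6]1=[N:9][S:7][C@H:2](C2CC2)[CH2:4]1`, how high is the barrier, and what does the transition state look like?

Tutor: On seeing these structures, the forecaster pictured a high-energy, weakly bound dipole meeting an unactivated alkene. Let us name things properly before we follow that thought. The step drawn here, read from left to right, is a 1,3-dipolar cycloaddition of a nitrile sulfide to an alkene. Partner A is `COC(=O)C[C:6]#[N+:9][S-:7]`, which bears C6, S7 and N9, and partner B is `[CH2:4]=[CH:2]C1CC1`, which bears C2 and C4. The ester group hangs on a methylene attached to C6, the cyclopropyl group stands on C2, and C4 is an unsubstituted methylene end. The product as drawn holds a five-membered ring. In it C6-C4 and S7-C2 are new bonds, C4-C2 drops to a single bond, and the triple bond C6-N9 of the left-hand structure is drawn as a double bond.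

Now take the forecast one thought at a time. The forecaster reasoned that the high energy of partner A would keep the barrier down. It expected the S7-C2 distance at the transition state to exceed the C6-C4 distance, because the orbital of sulfur should be diffuse and a carbon-sulfur bond should be long at equilibrium. The forecaster judged that the step would release a great deal of energy, and it concluded that the transition state should be early. Both new bonds would then stay short of their final lengths.

Let us start with the geometry, which needs no energy at all. The optimised structure has a C6-C4 distance of 2.22 Å at the transition state. The forecast of 2.20 Å for C6-C4 is 0.02 Å shorter than the calculated value and counts as a hit. Turn to the second forming bond: the same structure has an S7-C2 distance of 2.92 Å. The forecast of 2.60 Å for S7-C2 is 0.32 Å shorter than the calculated value. Those distances have a destination, and the finished ring has a C6-C4 distance of 1.52 Å at the product end of the path and an S7-C2 distance of 1.88 Å.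

To put a figure on the progress of each bond, note that the bond orders are of Wiberg's kind, in the IAO basis and the charges are IAO charges, at B3LYP-D3(BJ)/def2-SVP. The two new bonds show a bond order of 0.28 for C6-C4 at the transition state and a bond order of 0.20 for S7-C2. In the old multiple bonds the calculation has a bond order of 2.19 for C6-N9 and a bond order of 1.65 for C4-C2. C6-C4 has covered 28% of the way to its product bond order, and S7-C2 has covered 21% of the way to its product bond order. On average the two forming bonds stand at 25% of their change in bond order, with a synchronicity of 0.86 at the transition state. The blind forecast that the transition state would be early holds: this is an early transition state. Along the path the bonds change in one stage.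

Next, look at the charges on the atoms that meet. The sulfur end of partner A appears as S7 with a charge of -0.12 e at the reactant end of the path and then as S7 with a charge of -0.03 e at the transition state. For the methylene end of partner B the pair is C4 with a charge of -0.32 e at the reactant end of the path and C4 with a charge of -0.33 e at the transition state.

We need one convention for everything that comes now: energies are given in electronic energy with zero-point energy at ωB97M-V/def2-TZVP//B3LYP-D3(BJ)/def2-SVP in the gas phase, unless something else is named, and a barrier is counted from the complex of the two partners. What does it cost to bring each partner into shape? Partner A needs 13.3 kcal/mol of electronic energy to distort partner A into its transition-state shape at B3LYP-D3(BJ)/def2-SVP in the gas phase. Partner B needs 3.4 kcal/mol of electronic energy to distort partner B into its transition-state shape at B3LYP-D3(BJ)/def2-SVP in the gas phase. Meeting in those shapes, the partners have an electronic interaction energy of -16.1 kcal/mol between the two distorted partners at the transition state at B3LYP-D3(BJ)/def2-SVP in the gas phase.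

How do the frontier orbitals line up? On partner A the calculation places the HOMO of partner A at -5.8 eV at B3LYP-D3(BJ)/def2-SVP and the LUMO of partner A at -0.6 eV at B3LYP-D3(BJ)/def2-SVP. On partner B it places the HOMO of partner B at -6.8 eV at B3LYP-D3(BJ)/def2-SVP and the LUMO of partner B at 0.3 eV at B3LYP-D3(BJ)/def2-SVP. The gap from the HOMO of partner A to the LUMO of partner B at B3LYP-D3(BJ)/def2-SVP, 6.1 eV, and the gap from the HOMO of partner B to the LUMO of partner A at B3LYP-D3(BJ)/def2-SVP, 6.2 eV, are about the same.

The whole step comes with a -44.6 kcal/mol reaction energy in electronic energy with zero-point energy between the minima at the two ends of the path at ωB97M-V/def2-TZVP//B3LYP-D3(BJ)/def2-SVP in the gas phase. Your question about the height of the climb is the last to answer, and five methods can be set side by side. The barrier in electronic energy with zero-point energy above the complex of the two partners in the gas phase, always with the saddle point and the minima on both sides as optimised at B3LYP-D3(BJ)/def2-SVP, comes to 9.9 kcal/mol at B3LYP-D3(BJ)/def2-SVP, 11.2 kcal/mol at B3LYP/6-31G(d), 14.5 kcal/mol at M06-2X/def2-TZVP, 13.4 kcal/mol at ωB97X-D/def2-SVP and 13.6 kcal/mol at ωB97M-V/def2-TZVP. The blind forecast of 11.5 kcal/mol for the barrier in electronic energy with zero-point energy above the complex of the two partners at ωB97M-V/def2-TZVP//B3LYP-D3(BJ)/def2-SVP in the gas phase lies 2.1 kcal/mol under the calculated value.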